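How far apart do the two closing atoms still stand at the top of the barrier in `C[C:2](=[O:3])[CH-:7][N+:1]#[C:9]c1ccccn1>>C[c:2]1[o:3][c:9](-c2ccccn2)[n:1][cH:7]1`? As drawn, from left to right, this step is a ring closure of a C-acyl nitrile ylide to an oxazole.

The left side of the drawing is an open chain. C2 carries a methyl group and the carbonyl oxygen O3, and it is joined to C7, a carbon with one hydrogen and the formal negative charge. C7 is bonded to N1, which bears the formal positive charge, and N1 is triply bonded to C9. C9 carries a pyridine ring, attached through the ring carbon next to the pyridine nitrogen. On the right, O3, C2, C7, N1 and C9 make up a five-membered ring, with the methyl group still on C2 and the pyridine ring still on C9.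

One bond has to form, C9-O3, and none breaks as drawn. Among the bonds already there, C2-O3 drops to a single bond and C7-C2 gains double-bond character. C9-N1 passes from the drawn triple bond to a double bond in the ring. The drawing leaves the timing open. How much of the new bond exists at the saddle point? Have the bonds already present moved with it? Does charge shift on O3 or C9 on the way up?

The optimised saddle point has a single imaginary frequency of 132i cm-1 and shows a C9-O3 distance of 2.49 Å at the transition state. The same pair of atoms in the closed ring has a C9-O3 distance of 1.37 Å at the product end of the path. Charges are IAO charges and bond orders are Wiberg bond orders in the IAO basis, at B3LYP-D3(BJ)/def2-SVP. The new bond at the saddle point has a bond order of 0.17 for C9-O3 at the transition state, and C9-O3 stands at 10% of its change in bond order. The bonds already present stand at a bond order of 1.62 for C2-O3, a bond order of 1.22 for C7-C2 and a bond order of 2.22 for C9-N1. Along the path as a whole, the transition state is early.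

What of the charges on the two closing atoms? The oxygen has a charge of -0.49 e on O3 at the reactant end of the path and a charge of -0.49 e on O3 at the transition state. The carbon it attacks has a charge of 0.17 e on C9 at the reactant end of the path and a charge of 0.21 e on C9 at the transition state.

Next comes the height of the climb. What follows is electronic energy with zero-point energy at ωB97M-V/def2-TZVP on geometries from B3LYP-D3(BJ)/def2-SVP in the gas phase wherever nothing else is named, with each barrier counted from the minimum at the reactant end of the path. In the calculation, with the saddle point and the minima on both sides kept as optimised at B3LYP-D3(BJ)/def2-SVP, the barrier in electronic energy with zero-point energy above the minimum at the reactant end of the path in the gas phase comes to 1.1 kcal/mol at B3LYP-D3(BJ)/def2-SVP, 0.5 kcal/mol at B3LYP-D3(BJ)/6-31G(d), 1.5 kcal/mol at B3LYP-D3(BJ)/def2-TZVP, 1.7 kcal/mol at ωB97X-D/def2-TZVP and 0.7 kcal/mol at ωB97M-V/def2-TZVP.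

What happens to this height once the molecule is placed in a continuum model? Going from the gas phase to the SMD (solvation model based on density) continuum model of acetonitrile at B3LYP-D3(BJ)/def2-SVP, in electronic energy, raises the barrier, counted from the reactant at its lowest located minimum, by 1.3 kcal/mol. Going from the gas phase to the SMD (solvation model based on density) continuum model of toluene at B3LYP-D3(BJ)/def2-SVP, in electronic energy, moves the barrier, counted from the reactant at its lowest located minimum, by 0.9 kcal/mol, which counts as about the same.

Where does the step end? Beyond the saddle point lies the oxazole `Cc1cnc(-c2ccccn2)o1`, and the calculation gives a -44.2 kcal/mol reaction energy in electronic energy with zero-point energy between the minima at the two ends of the path at ωB97M-V/def2-TZVP//B3LYP-D3(BJ)/def2-SVP in the gas phase.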